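Your job starts with the bonds to be made and broken, and you read them off the labelled atoms of this reaction: `[CH:8]#[N+:9][S-:1].CCC[C:3]1=[CH:6]CCC1>>CCC[C@:3]12CCC[C@H:6]1[S:1][N:9]=[CH:8]2`. As drawn, from left to right, this step is a 1,3-dipolar cycloaddition of a nitrile sulfide to an alkene.

Which bonds are new on the product side? C8-C3 forms, and S1-C6 forms. Which are gone? None outright: C3-C6 drops to a single bond, and C8-N9, a triple bond on the left, stands as a double bond on the right.

What are the molecules on the left? The nitrile sulfide is a chain of three atoms: C8 carries one hydrogen, N9 in the middle has a formal plus charge, and S1 at the end has a formal minus charge. The alkene is a five-membered carbon ring with one double bond and a propyl chain. At the ends of that double bond, C3 carries the propyl chain and a ring methylene, while C6 carries one hydrogen and a ring methylene.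

And on the right? You have one neutral molecule with two five-membered rings sharing one bond. One is the carbon ring of the alkene. The other runs from C3 through C8, N9, S1 and C6 back to C3. C3 now has four carbon neighbours, and the drawing gives both C3 and C6 a defined configuration.

Both levels are run on one set of geometries, from B3LYP-D3(BJ)/def2-SVP; each reaction energy is taken between the separate, relaxed molecules of the two sides; all energies are electronic energies in the gas phase.

The reaction energy of this step is -49.2 kcal/mol at M06-2X/def2-TZVP, -54.6 kcal/mol at ωB97M-V/def2-TZVP; that is a shift of -5.4 kcal/mol.

In this class, with 792 steps counted, the same change of level shifts the reaction energy by -6.0 kcal/mol in the median, by -6.6 kcal/mol to -5.3 kcal/mol in eight of ten; among those counted, this step lies inside that span.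

For a further step of this class, take 6.0 kcal/mol off the value at M06-2X/def2-TZVP, and the result estimates its reaction energy at ωB97M-V/def2-TZVP; the margin is 0.7 kcal/mol, that span's farthest reach from its median; the margin tells how well the one level can stand in for the other in this class, not how accurate either is.

On this step: -49.2 kcal/mol less 6.0 kcal/mol gives -55.2 kcal/mol; at ωB97M-V/def2-TZVP the calculation gives -54.6 kcal/mol; the difference, 0.6 kcal/mol, is inside the margin.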